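`[CH:3]#[N+:6][O-:1].CC(C)(C)C(=O)[CH:2]=[CH2:7]>>CC(C)(C)C(=O)[C@H:2]1[O:1][N:6]=[CH:3][CH2:7]1`

`Cl[C:3]#[N+:6][O-:1].CC(C)(C)C(=O)[CH:2]=[CH2:7]>>CC(C)(C)C(=O)[C@@H:2]1[O:1][N:6]=[C:3](Cl)[CH2:7]1`

The pair shown is made of two reactions of a single class: from left to right as drawn, a 1,3-dipolar cycloaddition of a nitrile oxide to an alkene each time.

The single change between the two structures is the group on C3: the hydrogen member carries a hydrogen atom there, the chloro member a chlorine atom. The left-hand side of each reaction holds two separate molecules. One is the nitrile oxide, a chain of C3, N6 and O1 with a triple bond C3-N6, a formal positive charge on N6 and a formal negative charge on O1. The other is the alkene, in which the terminal methylene carbon C7 is double-bonded to C2, and C2 bears a carbonyl group with a tert-butyl group on its carbon. The right-hand side of each reaction holds one molecule, with a five-membered ring of C2, O1, N6, C3 and C7. In both members the right-hand side has two new bonds, C3-C7 and O1-C2. C3-N6, triple on the left-hand side, is double on the right-hand side; C7-C2, double on the left-hand side, is single on the right-hand side. The formal charges on N6 and O1 are gone. The changed group sits on C3, an atom whose bonds change: on the left-hand side C3 is bonded to the group and N6, on the right-hand side to the group, N6 and C7.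

Reactants and products keep the structures optimised at B3LYP-D3(BJ)/def2-SVP, at whichever level their energy is computed; neither the kind of energy nor the medium changes: each number is an electronic reaction energy in the gas phase; lower means more negative or less positive, and a lower member is named only where the two differ by more than 1.0 kcal/mol; a reaction energy is, for both members, the difference between the separate, relaxed molecules of the two sides, left-hand side subtracted from right-hand side.

At M06-2X/def2-TZVP the hydrogen member shows a reaction energy of -45.9 kcal/mol, the chloro member one of -56.3 kcal/mol: a difference of 10.4 kcal/mol, and the chloro member lies lower.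

The hydrogen member has a reaction energy of -48.6 kcal/mol at ωB97M-V/def2-TZVP, the chloro member one of -60.3 kcal/mol: a difference of 11.7 kcal/mol, and the chloro member lies lower.

The difference, the chloro member's reaction energy less the hydrogen member's, is itself a reaction energy: that of a formal exchange, the chloro member's reaction run forwards and the hydrogen member's run backwards.

The hydrogen member's reaction energy shifts by -2.7 kcal/mol between M06-2X/def2-TZVP and ωB97M-V/def2-TZVP; the chloro member's shifts by -4.0 kcal/mol; the difference was -10.4 kcal/mol and becomes -11.7 kcal/mol: a change of 1.3 kcal/mol.

From 961 reactions of this class 865 pairs were formed and counted: a pair's difference changes by a median of 0.3 kcal/mol, against 4.3 kcal/mol for a reaction energy alone, both as sizes; in eight pairs out of ten the change is 0.7 kcal/mol or less; for the 595 pairs that can be ranked at M06-2X/def2-TZVP, the ranking at ωB97M-V/def2-TZVP is the same in 561, reversed in none and too close to call in 34; that count includes this pair.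

In the case of one more pair from this class, estimate the difference at ωB97M-V/def2-TZVP by the one at M06-2X/def2-TZVP; eight times out of ten the two lie within 0.7 kcal/mol; the lower member stays the lower in 561 of 595 pairs that can be ranked; one reaction energy alone shifts by 4.3 kcal/mol in the median, at least double the 0.3 kcal/mol of a difference; the counts compare one setting with the other and give no verdict on either level.

The rule, applied to this pair, misses by 1.3 kcal/mol, outside the 0.7 kcal/mol allowed; and the chloro member keeps the lower reaction energy from M06-2X/def2-TZVP to ωB97M-V/def2-TZVP.

How often such an estimate holds was counted on some computed cases of the class; for further cases it may hold less often.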